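`CC(C)/[CH:5]=[S+:6]/[O-:8].O=C[CH:3]=[CH2:9]`

The question is what replacing the formyl group on C3 by a pentafluoroethyl group does to the barrier and the transition state of the ring closure between `CC(C)/C=[S+]/[O-]` and a terminal alkene.

In `CC(C)/[CH:5]=[S+:6]/[O-:8].O=C[CH:3]=[CH2:9]>>CC(C)[C@@H:5]1[S:6][O:8][C@H:3](C=O)[CH2:9]1` the formyl group sits on C3 of `[CH2:9]=[CH:3]C=O`, and in the second member a pentafluoroethyl group sits on the same atom of `[CH2:9]=[CH:3]C(F)(F)C(F)(F)F`. C9, the other alkene carbon, carries only hydrogens, and C5 carries an isopropyl group in both members. Two bonds form, C5-C9 and O8-C3, and they close a ring of five atoms: C5, S6, O8, C3 and C9. So the varied group stands on an atom that receives a new bond, and C9 lies next to it.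

The forecaster reasoned that the outcome would depend on how well the alkene accepts electron density at C9. It reasoned that the conjugated formyl group would pull density through the pi system and lower the empty alkene orbital. It reasoned that the pentafluoroethyl group would withdraw only inductively and leave the alkene less activated. The forecaster expected the formyl member to have the lower barrier, and it guessed a definite gap between the two.

Unless something else is named, an energy here is an electronic energy at ωB97M-V/def2-TZVP on geometries from B3LYP-D3(BJ)/def2-SVP in the gas phase, and a barrier is counted from the separated molecules. On the ordering of the two members, the blind forecast that the formyl member would have the lower barrier holds: the barrier in electronic energy above the separated molecules at ωB97M-V/def2-TZVP//B3LYP-D3(BJ)/def2-SVP in the gas phase for the formyl member, 19.0 kcal/mol, is lower than that for the pentafluoroethyl member, 20.7 kcal/mol. The blind forecast of 5.0 kcal/mol for the gap by which the formyl member would lie below the other, both barriers taken in electronic energy above the separated molecules at ωB97M-V/def2-TZVP//B3LYP-D3(BJ)/def2-SVP in the gas phase, came out 3.3 kcal/mol too large. In the calculation, the barrier in electronic energy above the separated molecules at ωB97M-V/def2-TZVP//B3LYP-D3(BJ)/def2-SVP in the gas phase of the pentafluoroethyl member lies 1.7 kcal/mol above that of the formyl member.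

Each transition state comes next. That of the formyl member is endo and s-trans, that of the pentafluoroethyl member endo. The group stands on C3. The next bond to ask about is O8-C3. In the optimised structures, O8-C3 at the transition state of the pentafluoroethyl member, 2.19 Å, is shorter than that bond at the transition state of the formyl member, 2.29 Å. The other forming bond is C5-C9, at the neighbouring carbon C9. For this bond, C5-C9 at the transition state of the formyl member, 2.13 Å, is shorter than that bond at the transition state of the pentafluoroethyl member, 2.20 Å.

The bond orders are of Wiberg's kind, in the IAO basis, at B3LYP-D3(BJ)/def2-SVP. At the transition state of the formyl member, C5-C9 is further along than O8-C3. Across the pair, the two members are about the same in the share of its change in bond order that C5-C9 has made and the share of its change in bond order that O8-C3 has made, all at the transition state. The transition state is early in both members.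

Where the step ends, at the five-membered ring, the reaction energy in electronic energy between the separate, relaxed molecules of the two sides at ωB97M-V/def2-TZVP//B3LYP-D3(BJ)/def2-SVP in the gas phase for the pentafluoroethyl member, -35.9 kcal/mol, is lower than that for the formyl member, -34.0 kcal/mol.

Does the C5-C9 distance go along with the barrier in this pair?

In this pair the lower barrier in electronic energy above the separated molecules at ωB97M-V/def2-TZVP//B3LYP-D3(BJ)/def2-SVP in the gas phase goes with the shorter C5-C9 distance at the transition state.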